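What do people mean by "the barrier" of a step, when one saddle point seems to carry several numbers?

Start with the bonds: in `[N-:9]=[N+:8]=[O:3].C[C:4]#[C:6]c1ccccc1Cl>>C[c:4]1[n:9][n:8][o:3][c:6]1-c1ccccc1Cl`, two new bonds, O3-C6 and N9-C4, have to form. No bond is drawn as breaking outright, and O3-N8 drops to a single bond. The drawn triple bond C6-C4 drops to a double bond and ends up inside a ring of five atoms: C4, N9, N8, O3 and C6. The methyl group stays on C4 and the chlorinated benzene ring stays on C6. The step drawn here, read from left to right, is a 1,3-dipolar cycloaddition of nitrous oxide to an alkyne.

So what is open? How high does the saddle point of this step stand? From which starting point is that height counted? How far does the number move when the method changes, and when the surroundings change?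

We need one convention before any energy: what follows is electronic energy at ωB97M-V/def2-TZVP on geometries from B3LYP-D3(BJ)/def2-SVP in the gas phase, with each barrier counted from the separated molecules, wherever nothing else is named. For this step the calculation finds a barrier that comes to 30.1 kcal/mol above the separated molecules, in electronic energy at ωB97M-V/def2-TZVP//B3LYP-D3(BJ)/def2-SVP in the gas phase.

Now the starting point. The two molecules can also be counted from the complex that they form, and that complex is a second zero. Taken from there, the same saddle point has a barrier that comes to 33.9 kcal/mol above the complex of the two partners, in electronic energy at ωB97M-V/def2-TZVP//B3LYP-D3(BJ)/def2-SVP in the gas phase. The saddle point itself is untouched here, and only the zero has moved. How far apart do the two zeros lie? Counted from the complex of the two partners the barrier in electronic energy at B3LYP-D3(BJ)/def2-SVP in the gas phase is 5.4 kcal/mol higher than counted from the separated molecules. The depth of the complex is no sharp number here: in a double-zeta basis close partners borrow each other's basis functions, and that lowers both the complex and the transition state by a few kcal/mol against the separated molecules.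

Next comes the method. Keep every structure as it is, and change only the way its energy is worked out. In the calculation, the barrier in electronic energy above the separated molecules in the gas phase, always with the saddle point and the minima on both sides as optimised at B3LYP-D3(BJ)/def2-SVP, comes to 24.5 kcal/mol at B3LYP-D3(BJ)/def2-SVP, 27.5 kcal/mol at B3LYP-D3(BJ)/def2-TZVP, 29.6 kcal/mol at ωB97X-D/def2-SVP and 30.1 kcal/mol at ωB97M-V/def2-TZVP. Set against the geometry's own level, going from B3LYP-D3(BJ)/def2-SVP to B3LYP-D3(BJ)/def2-TZVP//B3LYP-D3(BJ)/def2-SVP, in electronic energy in the gas phase, raises the barrier, counted from the separated molecules, by 3.0 kcal/mol. In the same way, going from B3LYP-D3(BJ)/def2-SVP to ωB97X-D/def2-SVP//B3LYP-D3(BJ)/def2-SVP, in electronic energy in the gas phase, raises the barrier, counted from the separated molecules, by 5.1 kcal/mol.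

Last come the surroundings, and four continuum models are on hand. Take them one at a time. To begin with, at B3LYP-D3(BJ)/def2-SVP, in electronic energy, a conductor-like polarizable continuum model of acetonitrile in place of the gas phase raises the barrier, counted from the separated molecules, by 1.5 kcal/mol. Next, at B3LYP-D3(BJ)/def2-SVP, in electronic energy, the SMD (solvation model based on density) continuum model of acetonitrile in place of the gas phase moves the barrier, counted from the separated molecules, by 0.8 kcal/mol: the two values count as about the same. The third case is this: at B3LYP-D3(BJ)/def2-SVP, in electronic energy, a conductor-like polarizable continuum model of toluene in place of the gas phase moves the barrier, counted from the separated molecules, by 0.9 kcal/mol: the two values count as about the same. The fourth case completes the set: at B3LYP-D3(BJ)/def2-SVP, in electronic energy, the SMD (solvation model based on density) continuum model of toluene in place of the gas phase moves the barrier, counted from the separated molecules, by 0.5 kcal/mol: the two values count as about the same.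

Where does the step lead, once the ring has closed? The step has a -35.0 kcal/mol reaction energy between the minima at the two ends of the path, in electronic energy at B3LYP-D3(BJ)/def2-SVP in the gas phase. The step has a -38.7 kcal/mol reaction energy between the minima at the two ends of the path, in electronic energy at ωB97M-V/def2-TZVP//B3LYP-D3(BJ)/def2-SVP in the gas phase.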